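Read as drawn, the two reactions share the dienophile `N#C/[CH:7]=[CH:5]\C#N`, which carries one cyano group on C7 and one on C5. The diene of the chloro member, `[CH2:6]=[CH:3]/[CH:4]=[CH:8]/Cl`, has chlorine on its terminal carbon C8; the diene of the methyl member, `[CH2:6]=[CH:3]/[CH:4]=[CH:8]/C`, has a methyl group on that same carbon. The other terminus, C6, is a bare methylene end in both. Two bonds form, C6-C7 and C8-C5, and a six-membered ring closes; C3-C4 rises to a double bond, while C6-C3, C4-C8 and C7-C5 each drop to a single bond. The one change sits directly on an atom that gains a bond. Both transition states are exo, and in each the reacting atoms form a ring of six.

The forecaster reasoned that the methyl group should act as a net donor and help the diene pass electrons to the dienophile. The forecaster judged that the inductive pull of chlorine should outweigh its lone pairs and leave a poorer donor. With two cyano groups on the reacting carbons, the dienophile was expected to be poor enough in electrons for donor ability to govern the barrier. The forecaster concluded that the methyl member should have the lower barrier by a real margin.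

What follows is electronic energy at ωB97M-V/def2-TZVP on geometries from B3LYP-D3(BJ)/def2-SVP in the gas phase wherever nothing else is named, with each barrier counted from the separated molecules. On the direction of the effect: the blind forecast that the methyl member would have the lower barrier holds: the barrier in electronic energy above the separated molecules at ωB97M-V/def2-TZVP//B3LYP-D3(BJ)/def2-SVP in the gas phase for the methyl member, 16.0 kcal/mol, is lower than that for the chloro member, 18.4 kcal/mol. The blind forecast of 1.5 kcal/mol for the gap by which the methyl member would lie below the other, both barriers taken in electronic energy above the separated molecules at ωB97M-V/def2-TZVP//B3LYP-D3(BJ)/def2-SVP in the gas phase, came out 0.9 kcal/mol too small, which counts as a hit. Between the two members, the barrier in electronic energy above the separated molecules at ωB97M-V/def2-TZVP//B3LYP-D3(BJ)/def2-SVP in the gas phase of the chloro member lies 2.4 kcal/mol above that of the methyl member.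

By bond order is meant the Wiberg bond order in the IAO basis, by charge the IAO charge, at B3LYP-D3(BJ)/def2-SVP. The bond to ask about at the carbon that bears the group is C8-C5, and C6-C7 at the other terminus comes next. The two members are about the same in the share of its change in bond order that C6-C7 has made, the share of its change in bond order that C8-C5 has made, the charge on C6, the charge on C7 and the charge on C5, all at the transition state. The transition state is early in both members. The carbon that bears the group is C8 itself, and there the charge on C8 at the transition state of the chloro member, -0.12 e, is more negative than that at the transition state of the methyl member, -0.06 e. Over the whole step, the reaction energy in electronic energy between the separate, relaxed molecules of the two sides at ωB97M-V/def2-TZVP//B3LYP-D3(BJ)/def2-SVP in the gas phase for the methyl member, -48.5 kcal/mol, and that for the chloro member, -48.7 kcal/mol, are about the same. Last, the barrier in electronic energy above the separated molecules at B3LYP-D3(BJ)/def2-SVP in the gas phase for the methyl member, 10.1 kcal/mol, is lower than that for the chloro member, 12.2 kcal/mol.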